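`C[C:4]1(C)[C:7](=O)[O:2][C@@H:9]1C=O>>C[C:4](C)=[CH:9]C=O.O=[C:7]=[O:2]`

`C[C:4]1(C)[C:7](=O)[O:2][C@@H:9]1c1ccncc1>>C[C:4](C)=[CH:9]c1ccncc1.O=[C:7]=[O:2]`

The two reactions shown share their class: either one, taken from left to right as drawn, is a loss of carbon dioxide from a beta-lactone ([2+2] cycloreversion to an alkene).

Both the formyl member and the 4-pyridyl member start from the same four-membered lactone ring, with two methyl groups on one ring carbon and a single hydrogen on another. Round the ring as drawn, the atoms are C4, C7, O2 and C9, with the ring carbonyl at C7 and the methyl pair at C4. That ring compound is the whole left-hand side of each reaction. The right-hand side of each holds two molecules: carbon dioxide, made up of C7, O2 and the carbonyl oxygen of the ring, and an alkene, with the methyl pair on C4 and the hydrogen on C9. Two ring bonds are gone: C4-C7 breaks and C9-O2 breaks. On the right, C4-C9 rises to a double bond, and O2-C7 rises to a double bond. The one group that is changed stands on C9. In the formyl member it is the formyl group, joined through its carbon. In the 4-pyridyl member it is a pyridine ring, joined through the ring carbon opposite its nitrogen. On the left-hand side the group sits on C9, a ring atom whose bond to O2 breaks. On the right-hand side it sits on that same atom, now one end of the new double bond.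

Only the level changes; the reaction energies stay electronic and in the gas phase; both reaction energies are defined alike: the difference between the separate, relaxed molecules of the two sides, with the left-hand side subtracted; structures are not part of the comparison: reactants and products are those optimised at B3LYP-D3(BJ)/def2-SVP for both levels; lower means further towards the negative; at 1.0 kcal/mol or less apart, two reaction energies are too close to call.

The reaction energies at B3LYP/def2-SVP are -21.7 kcal/mol (the formyl member) and -16.0 kcal/mol (the 4-pyridyl member), so that the formyl member lies 5.7 kcal/mol lower.

Taken at B3LYP-D3(BJ)/def2-SVP, the reaction energy is -17.2 kcal/mol in the formyl member's case and -10.9 kcal/mol in the 4-pyridyl member's, so that the formyl member lies 6.3 kcal/mol lower.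

The 4-pyridyl member's reaction energy less the formyl member's equals the energy of an exchange on paper, in which the 4-pyridyl member's reaction runs forwards and the formyl member's backwards.

From B3LYP/def2-SVP to B3LYP-D3(BJ)/def2-SVP, +4.5 kcal/mol is the shift of the formyl member's reaction energy and +5.1 kcal/mol that of the 4-pyridyl member's; that takes the difference from +5.7 kcal/mol to +6.3 kcal/mol: a change of 0.6 kcal/mol.

For this class the count runs over 196 pairs, which draw on 106 reactions: the median shift of a reaction energy is 4.1 kcal/mol in size, the median change of a difference 0.2 kcal/mol; eight in ten differences change by 0.6 kcal/mol or less; 140 pairs can be ranked at B3LYP/def2-SVP, and at B3LYP-D3(BJ)/def2-SVP the ranking is unchanged in 138, reversed in none and lost, as too close, in 2; this pair is one of the pairs counted for the class.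

For a pair of the class that was not counted, take the difference at B3LYP-D3(BJ)/def2-SVP to be its value at B3LYP/def2-SVP: within 0.6 kcal/mol of that value eight times out of ten; the ranking is kept in 138 of 140 ranked pairs; a difference changes by 0.2 kcal/mol in the median, a reaction energy on its own shifts by 4.1 kcal/mol: at least twice as much; agreement between the two settings is counted; the accuracy of either level is a separate matter.

The rule, applied to this pair, misses by 0.6 kcal/mol, within the 0.6 kcal/mol allowed; the ranking is the same both times: the formyl member lies lower at B3LYP/def2-SVP and at B3LYP-D3(BJ)/def2-SVP.

How often such an estimate holds was counted on some computed cases of the class; for further cases it may hold less often.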